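Which bonds have to be made and broken here: `COC[C@@H:5]1[CH:7]=[C:8](C)[O:6]1>>COC/[CH:5]=[CH:7]/[C:8](C)=[O:6]`? One bond breaks, O6-C5, and no bond forms between atoms that were apart. As drawn, from left to right, this step is a four-electron ring opening of a 2H-oxete. What is the reactant? You are looking at a four-membered ring of C5, C7, C8 and O6, with a double bond between C7 and C8. What sits at those atoms? C5 carries a hydrogen and a methoxymethyl group and is a stereocentre as drawn, C7 carries a hydrogen, and C8 carries a methyl group. And the product? It is an open-chain enone, a methyl ketone. In it, C8-C7 drops to a single bond, O6-C8 rises to a double bond, and C7-C5 rises to a double bond. That carbon-carbon double bond is drawn trans, with the methoxymethyl group on C5 opposite C8 on C7. All barriers rest on electronic energies from B3LYP-D3(BJ)/def2-SVP; the zero of every barrier is the reactant at its lowest located minimum; a solvent model enters by single points alone, on the geometries optimised in the gas phase. This step's barrier is 21.0 kcal/mol in a conductor-like polarizable continuum model of acetonitrile and 21.2 kcal/mol in the SMD (solvation model based on density) continuum model of acetonitrile: the change of model shifts the barrier by +0.2 kcal/mol. Looking at all 318 counted steps of this class, the median of the shifts is +0.3 kcal/mol, and +0.1 kcal/mol to +0.5 kcal/mol is the span of eight in ten; this step belongs to those counted and lies within that span. With a further step of the class in view, add 0.3 kcal/mol to the value in the conductor-like model of acetonitrile, and the result estimates that step's barrier in the SMD model of acetonitrile; that estimate has a margin of 0.2 kcal/mol (so far does the span reach from its median); the margin is as wide as the shift scatters in the class and says nothing of a model's accuracy; the margin of this class is larger than half of its median shift (0.2 kcal/mol against 0.3 kcal/mol): in eight of ten counted steps the barrier shifts the same way, by +0.1 kcal/mol at one end and +0.5 kcal/mol at the other. Taking this step as the case, 21.0 kcal/mol plus 0.3 kcal/mol is 21.3 kcal/mol; the calculation in the SMD model of acetonitrile gives 21.2 kcal/mol; the two lie 0.1 kcal/mol apart, inside the margin; the barrier in the conductor-like model of acetonitrile, left as it is, lies 0.2 kcal/mol from the value computed in the SMD model of acetonitrile.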